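Trust nothing that the drawing cannot show. The step as drawn is `F[C:8]F.C[C:7](C)=[CH:3]Br>>C[C:7]1(C)[C:8](F)(F)[C@H:3]1Br`.

Read the labels one at a time. C8 carries two fluorine atoms and nothing else; it comes in as `F[C:8]F`. C7 carries two methyl groups. C3, its neighbour across the double bond of `C[C:7](C)=[CH:3]Br`, carries one bromine atom and one hydrogen. Both fluorine atoms arrive with C8. The methyl groups and the bromine atom stay on their carbons on both sides of the arrow. One end of the double bond thus bears two methyl groups, the other end a bromine atom and a hydrogen, and C8 has to reach both ends. Two bonds form, C8-C7 and C8-C3. C7-C3 drops to a single bond. C8 ends up bonded to four atoms: two fluorine atoms, C7 and C3. The drawn product `CC1(C)[C@H](Br)C1(F)F` has a three-membered ring, with two fluorine atoms on one ring carbon, two methyl groups on the second and the bromine atom on the third.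

The step drawn here, read from left to right, is an addition of a singlet carbene to an alkene (cyclopropanation).

The drawing gives the two ends alone: it holds neither a height nor a place for the transition state. Any figure needs its terms stated. Here the level is B3LYP-D3(BJ)/def2-SVP in the gas phase and the energies are given in electronic energy, unless something else is named; a barrier is counted from the complex of the two partners. Likewise, charges are IAO charges and bond orders are Wiberg bond orders in the IAO basis.

Where does C8 stand relative to C7 and to C3 at a point near the start of the stretch? 3% into the stretch of the path in which the bonds change, the electronic energy at B3LYP-D3(BJ)/def2-SVP in the gas phase stands at 2.1 kcal/mol above the complex of the two partners; C8-C7 is 2.89 Å long (bond order 0.06), C8-C3 is 2.59 Å long (0.09).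

The path has a single stage.

Now to the top of the path, with C8 still the atom to watch. Where does the transition state lie? The transition state is reached at 39% of the stretch of the path in which the bonds change.

How high does it stand? The calculation gives a barrier of 7.3 kcal/mol above the complex of the two partners, in electronic energy at B3LYP-D3(BJ)/def2-SVP in the gas phase. Beside it stands a barrier of 12.9 kcal/mol above the complex of the two partners, in electronic energy at ωB97M-V/def2-TZVP//B3LYP-D3(BJ)/def2-SVP in the gas phase.

Two bonds are in play at that place, both to C8. How far have they changed there? The two forming bonds have made 40% of their change in bond order at the transition state, on average: by that measure (under 40% early, over 60% late) it is central; where it lies on the way, in per cent of the stretch, is another measure.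

Look again at C8-C7 and C8-C3: what lengths and bond orders do they have at that place? 39% into the stretch of the path in which the bonds change, the electronic energy at B3LYP-D3(BJ)/def2-SVP in the gas phase stands at 7.3 kcal/mol above the complex of the two partners; C8-C7 is 2.56 Å long (bond order 0.32), C8-C3 is 1.96 Å long (0.47).

At 39% of that stretch the path is not yet at its end: the energy there lies 54.1 kcal/mol above the minimum at the product end of the path. The step has a reaction energy between the minima at the two ends of the path, in electronic energy at B3LYP-D3(BJ)/def2-SVP in the gas phase that comes to -46.8 kcal/mol.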